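How do the two orientations of the alkyne `CC#CCO` compare when it adds to the diazo compound `CCC=[N+]=[N-]`?

Start from the atoms as drawn. In `CC[CH:1]=[N+:2]=[N-:3]` the carbon end C1 bears an ethyl group and one hydrogen, N2 is the central nitrogen with the formal positive charge, and N3 is the terminal nitrogen with the formal negative charge. In `C[C:9]#[C:6]CO` the triple bond runs between C9 and C6. C9 bears a methyl group and C6 bears a hydroxymethyl group. Each alkyne carbon thus carries one carbon substituent, and the two substituents differ by the hydroxyl on the second one.

The diazo compound offers two ends, C1 and N3, and the alkyne offers two carbons. Two pairings are possible. Path 2 is drawn as `CC[CH:1]=[N+:2]=[N-:3].C[C:9]#[C:6]CO>>CC[C@H:1]1[N:2]=[N:3][C:9](C)=[C:6]1CO`. Here C1-C6 forms and N3-C9 forms. Path 1 is drawn as `CC[CH:1]=[N+:2]=[N-:3].C[C:9]#[C:6]CO>>CC[C@H:1]1[N:2]=[N:3][C:6](CO)=[C:9]1C`. Here C1-C9 forms and N3-C6 forms. Each drawn product is a ring of five atoms, made of C1, N2, N3 and the two former alkyne carbons. In both products C1-N2 drops to a single bond, N2 and N3 are joined by a double bond, and C6 and C9 are joined by a double bond. C1 keeps its ethyl group in both. The two products differ in their neighbours. On path 2 the hydroxymethyl-bearing C6 is bonded to C1 and the methyl-bearing C9 is bonded to N3. On path 1 the methyl-bearing C9 is bonded to C1 and the hydroxymethyl-bearing C6 is bonded to N3.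

The forecaster reasoned that the weak pull of the hydroxymethyl group should enlarge the coefficient of the unoccupied orbital on C9. The forecaster argued that the nucleophilic carbon C1 would prefer to bond there. The forecaster thought that the ethyl-bearing C1 would also prefer the methyl-bearing alkyne carbon. The forecaster assumed that on path 1 the hydroxyl group could reach N2 and N3 and give a stabilizing contact in the transition state. The forecaster judged that no such contact would be available on path 2. The forecaster expected that path 1 would have the lower barrier.

What follows is electronic energy at ωB97M-V/def2-TZVP on geometries from B3LYP-D3(BJ)/def2-SVP in the gas phase, with each barrier counted from the separated molecules, wherever nothing else is named. The blind forecast that path 1 would have the lower barrier does not hold: the barrier in electronic energy above the separated molecules at ωB97M-V/def2-TZVP//B3LYP-D3(BJ)/def2-SVP in the gas phase on path 2, 14.3 kcal/mol, and that on path 1, 15.0 kcal/mol, are about the same.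

The geometry of the two saddle points comes next. At both, the reacting atoms C1, N2, N3, C6 and C9 form a ring of five atoms. The optimised structure of the first orientation has lengths of 2.28 Å for C1-C6 and 2.33 Å for N3-C9 at the transition state of path 2. Its rival shows lengths of 2.25 Å for C1-C9 and 2.38 Å for N3-C6 at the transition state of path 1. The charges are IAO charges and the bond orders are of Wiberg's kind, in the IAO basis, at B3LYP-D3(BJ)/def2-SVP. As for how far the bonds have come, the transition state is early in both paths.

Back to the fork and its two barriers. The barrier in electronic energy above the separated molecules at ωB97M-V/def2-TZVP//B3LYP-D3(BJ)/def2-SVP in the gas phase of path 1 and that of path 2 lie 0.7 kcal/mol apart, which counts as about the same. Path 2 and path 1 lie too close to name a winner.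

The charges at the two saddle points are the next question. The two paths are about the same in the charge on C1 and the charge on N3, all at the transition state. The alkyne carbons come next. The calculation assigns C6 with a charge of -0.12 e at the transition state of path 2 and C9 with a charge of -0.07 e. For the other orientation it assigns C6 with a charge of -0.10 e at the transition state of path 1 and C9 with a charge of -0.07 e.

Now the two products. The reaction energy in electronic energy between the separate, relaxed molecules of the two sides at ωB97M-V/def2-TZVP//B3LYP-D3(BJ)/def2-SVP in the gas phase on path 1, -60.2 kcal/mol, is lower than that on path 2, -59.0 kcal/mol.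

One pair of barriers remains to be set beside these. The barrier in electronic energy above the separated molecules at B3LYP-D3(BJ)/def2-SVP in the gas phase on path 2, 11.0 kcal/mol, and that on path 1, 11.0 kcal/mol, are about the same.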